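`C[C:5]#[N+:7][CH2-:9].CS[C:4](C)=[CH2:1]`

Which bonds have to be made and broken among C1, C4, C5 and C9 in `C[C:5]#[N+:7][CH2-:9].CS[C:4](C)=[CH2:1]>>CS[C@@:4]1(C)[CH2:9][N:7]=[C:5](C)[CH2:1]1`? As drawn, from left to right, this step is a 1,3-dipolar cycloaddition of a nitrile ylide to an alkene. The left-hand molecule is the nitrile ylide: a methyl group on C5, a triple bond from C5 to N7, a formal positive charge on N7 and a formal negative charge on the methylene carbon C9. Its partner is an alkene whose terminal methylene carbon C1 is double-bonded to C4, and C4 carries a methyl group and a methylsulfanyl group. On the product side two new bonds stand, C5-C1 and C9-C4. C1-C4 drops to a single bond, and the triple bond at N7 is drawn as a double bond to C5. The product is one neutral molecule, a ring of five atoms: C4, C9, N7, C5 and C1. In that ring C4 bears four different groups and is drawn as a stereocentre. Electronic energies in the gas phase are used throughout; both levels are run on one set of geometries, from B3LYP-D3(BJ)/def2-SVP; reaction energies are differences between the separate, relaxed molecules of the two sides. From B3LYP-D3(BJ)/def2-SVP to B3LYP-D3(BJ)/def2-TZVP this step's reaction energy goes from -71.3 kcal/mol to -66.0 kcal/mol; the shift is +5.3 kcal/mol. For this class (262 counted steps), the same change of level shifts the reaction energy by +4.9 kcal/mol in the median, by +4.1 kcal/mol to +5.8 kcal/mol in eight of ten; this step is among those counted and lies inside that span. For a further step in this class, add 4.9 kcal/mol to its reaction energy at B3LYP-D3(BJ)/def2-SVP to estimate the one at B3LYP-D3(BJ)/def2-TZVP, give or take 0.9 kcal/mol (how far the span above reaches from its median); what the margin covers is the shift's spread among the counted steps, not the error of either level. Applied to this step, the rule turns -71.3 kcal/mol into -66.4 kcal/mol (plus 4.9 kcal/mol); at B3LYP-D3(BJ)/def2-TZVP the calculation gives -66.0 kcal/mol; 0.4 kcal/mol apart, inside the margin. On the same geometries the more reliable ωB97M-V/def2-TZVP gives this step a reaction energy of -77.9 kcal/mol.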